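I start with what is drawn. The phenoxy member is `c1ccc(O[C:3]([CH:2]=[C:5]=[O:1])=[O:8])cc1.[CH:4]#[CH:7]>>c1ccc(O[c:3]2[cH:2][c:5](=[O:1])[cH:7][cH:4][o:8]2)cc1`. The acetoxymethyl member is `CC(=O)OC[C:3](=[O:8])[CH:2]=[C:5]=[O:1].[CH:4]#[CH:7]>>CC(=O)OC[c:3]1[o:8][cH:4][cH:7][c:5](=[O:1])[cH:2]1`. The labels match across the pair. In each, C5 is the ketene carbon and carries O1. C2 joins C5 to C3. C3 carries O8 as a carbonyl. The varied group sits on C3. In the phenoxy member an oxygen stands directly on C3, and that oxygen carries the phenyl ring. In the acetoxymethyl member a methylene stands on C3, and that methylene carries the oxygen of the acetoxy unit. Acetylene, with C4 and C7, is the same partner both times. Two bonds must form: O8-C4 and C5-C7. Each product holds a six-membered ring. C3 itself forms no new bond. O8 is next to it and forms one. I fix the position of the change there: on an atom with no new bond, next to an atom that gets one.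

Now I bring in what a forecaster reasoned from these drawings. The forecaster reasoned that the phenoxy oxygen would push lone-pair density into the carbonyl at C3. That push should blunt the pull of the carbonyl on the ketene part. The empty orbital that acetylene must attack would then sit at a raised energy. The forecaster judged that a saturated carbon on C3 would offer no such push. The forecaster assumed that the two groups would differ through electronics alone. The forecaster expected the acetoxymethyl member to have the lower barrier. It guessed the size of the gap as well.

What follows is electronic energy at ωB97M-V/def2-TZVP on geometries from B3LYP-D3(BJ)/def2-SVP in the gas phase wherever nothing else is named, with each barrier counted from the separated molecules. The blind forecast that the acetoxymethyl member would have the lower barrier holds: the barrier in electronic energy above the separated molecules at ωB97M-V/def2-TZVP//B3LYP-D3(BJ)/def2-SVP in the gas phase for the phenoxy member, 24.7 kcal/mol, is higher than that for the acetoxymethyl member, 22.5 kcal/mol. On the size of the gap, the blind forecast of 2.5 kcal/mol for the gap by which the acetoxymethyl member would lie below the other, both barriers taken in electronic energy above the separated molecules at ωB97M-V/def2-TZVP//B3LYP-D3(BJ)/def2-SVP in the gas phase, came out 0.3 kcal/mol too large, which counts as a hit. From one member to the other, the barrier in electronic energy above the separated molecules at ωB97M-V/def2-TZVP//B3LYP-D3(BJ)/def2-SVP in the gas phase of the phenoxy member lies 2.2 kcal/mol above that of the acetoxymethyl member.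

I turn to the two transition states. The bond orders are of Wiberg's kind, in the IAO basis and the charges are IAO charges, at B3LYP-D3(BJ)/def2-SVP. O8 sits next to the varied group. My next question is O8-C4, and then C5-C7. I also want the charges on C5, C4 and C7. The two members are about the same in the share of its change in bond order that O8-C4 has made, the share of its change in bond order that C5-C7 has made, the charge on C5, the charge on C4 and the charge on C7, all at the transition state. On O8 itself I find -0.45 e on O8 at the transition state of the phenoxy member, beside -0.43 e on O8 at the transition state of the acetoxymethyl member.

Now one member on its own. C5-C7 is further along than O8-C4 at the transition state of the phenoxy member. How far along the path do these saddle points stand? The transition state is early in both members.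

Where does the step end? The products are `O=c1ccoc(Oc2ccccc2)c1` and `CC(=O)OCc1cc(=O)cco1`. The reaction energy in electronic energy between the separate, relaxed molecules of the two sides at ωB97M-V/def2-TZVP//B3LYP-D3(BJ)/def2-SVP in the gas phase for the phenoxy member, -45.9 kcal/mol, is higher than that for the acetoxymethyl member, -56.4 kcal/mol.

One check remains: how far the effect hangs on the method. The phenoxy member has a barrier for the phenoxy member of 16.9 kcal/mol in electronic energy above the separated molecules at B3LYP-D3(BJ)/def2-SVP in the gas phase. The acetoxymethyl member has a barrier for the acetoxymethyl member of 15.9 kcal/mol in electronic energy above the separated molecules at B3LYP-D3(BJ)/def2-SVP in the gas phase.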